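The 3-methoxyphenyl member: `COc1cccc(/[N:6]=[CH:7]/[CH:8]=[C:3](/C)[CH3:9])c1>>COc1cccc([NH:6]/[CH:7]=[CH:8]\[C:3](C)=[CH2:9])c1`

The cyclopropyl member: `C/[C:3]([CH3:9])=[CH:8]/[CH:7]=[N:6]/C1CC1>>C[C:3](=[CH2:9])/[CH:8]=[CH:7]\[NH:6]C1CC1`

The two reactions drawn here belong to one class: read from left to right, each is a [1,5] sigmatropic shift of hydrogen from a methyl group, cis to the imine carbon and facing the lone pair of nitrogen, to the nitrogen of a 1-azadiene, giving a dienamine.

What stays the same in both reactions is the whole reacting frame: N6 is double-bonded to C7, C7 is joined to C8, C8 is double-bonded to C3, and C3 carries two methyl groups. One of those methyl carbons is C9, and H9 is one of its hydrogens. The other methyl group stays untouched. In both the 3-methoxyphenyl member and the cyclopropyl member, the H9-N6 bond forms and the H9-C9 bond breaks, in the same step. Along the chain, C9-C3 rises to a double bond, C8-C7 rises to a double bond, C3-C8 drops to a single bond and C7-N6 drops to a single bond. The one changed group is the substituent on N6, an atom that gains a bond. In the 3-methoxyphenyl member, N6 carries a benzene ring with a methoxy group meta to the ring carbon bound to nitrogen. In the cyclopropyl member, N6 carries a three-membered carbon ring through one of its ring carbons. Each product is a dienamine: N6 bears the former H9, its substituent and C7, and C3 keeps its remaining methyl group beside the new methylene end at C9.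

The kind of energy and the medium stay the same throughout: electronic energy, in the gas phase; which barrier is the lower is said only for gaps over 1.0 kcal/mol; both levels are asked on one set of geometries, optimised at B3LYP-D3(BJ)/def2-SVP; either member's barrier starts from the reactant at its lowest located minimum.

The barriers at B3LYP-D3(BJ)/def2-SVP are 24.9 kcal/mol for the 3-methoxyphenyl member and 28.6 kcal/mol for the cyclopropyl member: the two lie 3.7 kcal/mol apart, and the 3-methoxyphenyl member has the lower barrier.

At ωB97M-V/def2-TZVP the barrier is 28.7 kcal/mol for the 3-methoxyphenyl member and 32.4 kcal/mol for the cyclopropyl member; the gap is 3.7 kcal/mol, and the lower barrier is the 3-methoxyphenyl member's.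

Going from B3LYP-D3(BJ)/def2-SVP to ωB97M-V/def2-TZVP, the barrier of the 3-methoxyphenyl member moves by +3.8 kcal/mol, that of the cyclopropyl member by +3.8 kcal/mol; the gap, the cyclopropyl member's barrier less the 3-methoxyphenyl member's, stays at +3.7 kcal/mol: no move, to the tenth.

With 59 pairs of 47 reactions of this class counted, a single barrier moves by a median of 3.9 kcal/mol, the gap of a pair by a median of 0.3 kcal/mol, signs left aside; eight of ten gaps keep within 0.8 kcal/mol; of the 44 pairs whose gap is called at B3LYP-D3(BJ)/def2-SVP, the order is kept at ωB97M-V/def2-TZVP by 39, turned round by none and too close to call for 5; this pair is one of those counted.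

Where a further pair of the class comes in, the estimate of the gap at ωB97M-V/def2-TZVP is the gap at B3LYP-D3(BJ)/def2-SVP, to within 0.8 kcal/mol in eight cases of ten; a single barrier is another matter: its median move, 3.9 kcal/mol, is at least twice the gap's, 0.3 kcal/mol; the 0.8 kcal/mol comes from the spread of the gaps' moves and holds nothing of the error of either level.

This pair's own move of the gap, 0.0 kcal/mol, lies within the 0.8 kcal/mol of eight in ten; and the order stands: the lower barrier is the 3-methoxyphenyl member's at B3LYP-D3(BJ)/def2-SVP and at ωB97M-V/def2-TZVP.

How often such an estimate holds was counted on some computed cases of the class; for further cases it may hold less often.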